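The groups around the reacting atoms can be read straight off the drawing: `CCOC(=O)[C:9]1=[CH:2][CH2:7][S:1](=O)(=O)[CH2:3][CH:8]=[CH:10]1>>CCOC(=O)/[C:9]([CH:2]=[CH2:7])=[CH:10]/[CH:8]=[CH2:3].O=[S:1]=O`. As drawn, from left to right, this step is a cheletropic loss of sulfur dioxide from a 2,7-dihydrothiepine 1,1-dioxide to a hexa-1,3,5-triene whose middle double bond is cis along the chain.

The reactant is a seven-membered ring. Going round it from sulfur, the atoms run S1, C7, C2, C9, C10, C8, C3 and back to S1. S1 carries two doubly bonded oxygen atoms and has a carbon on each side, C7 and C3. Both of those carbons are methylene carbons, with two hydrogens each. Next to C7 stands C2, which carries one hydrogen and is double-bonded to C9. Next to C3 stands C8, which also carries one hydrogen and is double-bonded to C10. So each carbon attached to sulfur sits directly beside a ring double bond, and the two double bonds are joined through the single bond C9-C10.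

The one substituent on the ring is the ethyl ester group, and it stands on C9, which has no hydrogen. C10, the other neighbour of C9, carries a single hydrogen. Counted along the ring, the ester-bearing carbon is two bonds from C7 and three bonds from C3, so the two sides of the sulfur atom differ as drawn.

Now the changes. C7-S1 breaks and C3-S1 breaks, and S1 leaves with its two oxygen atoms as sulfur dioxide. The carbon skeleton stays whole as an open chain that runs C7, C2, C9, C10, C8, C3. C7-C2 rises to a double bond and C8-C3 rises to a double bond, so C7 and C3 become the methylene ends of the chain. C2-C9 drops to a single bond and C10-C8 drops to a single bond. C9-C10 rises to a double bond, and this bond stands in the middle of the chain. The ester group stays on C9, which in the product bears a vinyl group made of C2 and C7. C10 bears the other vinyl group, made of C8 and C3.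

A bond's progress is the share made of its change in Wiberg bond order from end to end of the path; the energies, electronic, in the gas phase, at B3LYP-D3(BJ)/def2-SVP, count from the minimum at the reactant end of the path. 20.3 kcal/mol up to the saddle point, +12.5 kcal/mol from end to end of the path. The saddle point has C7-S1 at 2.47 Å (bond order 0.22) and C3-S1 at 2.31 Å (bond order 0.30). There the two breaking bonds have come 66% of their way on the mean; in its class, 106 steps computed alike, the median is 64% and eight of ten lie between 59% and 67%: this step lies at the upper edge of that span, within a point of its end. Up to a reaction energy of +12.3 kcal/mol, their median, these steps make up the less uphill half, with saddle points at a median of 63%; the other half at 65%: 2 points apart, the less uphill half the less far along, but step by step the tie is weak (a correlation of +0.47 between reaction energy and progress; under +0.50): in this class the two halves do not part clearly; this step is of the more uphill half. Three classes, computed alike and ordered by their median reaction energies, each with that median and, behind it, the median of how far the bonds have come at its saddle points: a [4+2] cycloaddition of an alpha-oxoketene with an alkyne to a 4H-pyran-4-one, 292 steps: -58.4 kcal/mol, 24%; a gas-phase four-centre addition of a single alcohol molecule across the carbonyl group of a ketene, 30 steps: -10.6 kcal/mol, 49%; this step's class, 106 steps: +12.3 kcal/mol, 64%. Within 5 points of the median of this step's class: there lie eight of ten or more of its steps, and so much a next step of the class has to allow for. On the same geometries the more reliable ωB97M-V/def2-TZVP gives this step a barrier of 37.3 kcal/mol and a reaction energy of +22.7 kcal/mol. At ωB97M-V/def2-TZVP the median reaction energy for this step's class would be about +22 kcal/mol in place of +12.3 kcal/mol.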